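Which bonds form and which break? `C[CH2:10][O:9][CH2:5][CH2:12]C>>C[CH:12]=[CH2:5].[H][H].C[CH:10]=[O:9]` is the first reaction. In it one bond forms and three break: H12-H10 is the new bond, and the three that are lost are C12-H12, C5-O9 and C10-H10. Two other bonds change their order: C12-C5 rises to a double bond, and O9-C10 rises to a double bond. `[H]/N=[C:6](\C)[CH:13](N)[CH2:4][O:2]C>>N[CH:13]=[CH2:4].[H]/N=[C:6](\C)[O:2]C` is the second reaction. Here one bond forms and two break: C6-O2 is the new bond, and the two that are lost are C13-C6 and C4-O2. One other bond changes its order: C13-C4 rises to a double bond.

The starting material of the first reaction, `C[CH2:12][CH2:5][O:9][CH2:10]C`, is ethyl propyl ether. Its five carbons and one oxygen form an open chain with O9 inside it, and all twelve of its hydrogens sit on carbon. On one side of O9 stands the ethyl group, in which C10 bears a methyl group and two hydrogens, H10 among them. On the other side stands the propyl group: C5 is the methylene carbon bonded to O9, C12 is the next methylene carbon along the chain, and a methyl group ends it. Now trace the atoms. C10 gives up H10, keeps its methyl group and its other hydrogen, and stays bonded to O9: the ethyl end leaves as acetaldehyde, `C[CH:10]=[O:9]`. C5 parts from O9 and keeps both its hydrogens. C12 gives up H12 and keeps its methyl group and its other hydrogen. These two carbons stay bonded to each other, and the propyl end leaves as propene, `[CH2:5]=[CH:12]C`. H10 and H12, one from each end of the ether, meet as dihydrogen, `[H][H]`. The drawing begins with one molecule and ends with three, and what was absent at the start is a carbon-oxygen double bond, a carbon-carbon double bond and a bond between two hydrogens. The reacting atoms form a ring of six atoms at the transition state, running from C12 through H12, H10, C10, O9 and C5 back to C12.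

The starting material of the second reaction, `[H]/N=[C:6](\C)[CH:13](N)[CH2:4][O:2]C`, carries five carbons, two nitrogens and one oxygen, again in an open chain. C6 is an imine carbon: it has a double bond to a nitrogen that bears one hydrogen, and single bonds to a methyl group and to C13. C13 bears an amino group and one hydrogen, and it is bonded onward to C4. C4 is a methylene carbon, and it carries O2, the oxygen of a methoxy group. Tracing the atoms again, C13 parts from C6, C4 parts from O2, and O2 comes to rest on C6. The methoxy group has moved from C4 to C6 and stays whole, its methyl group untouched. C13 and C4 stay bonded to each other, C13 keeps its amino group and its hydrogen, C4 keeps both of its hydrogens, and the two leave as vinylamine, `[CH2:4]=[CH:13]N`. C6 keeps its methyl group and its double bond to nitrogen and now bears the methoxy group, which gives methyl acetimidate, `[H]/N=[C:6](\C)[O:2]C`. The drawing begins with one molecule and ends with two. What was absent at the start is a carbon-carbon double bond and a bond from the imine carbon to oxygen. The reacting atoms form a ring of four atoms at the transition state: C6, C13, C4 and O2, all of them heavy atoms. Every hydrogen in the drawing ends on the atom where it began, the nine on carbon and the three on nitrogen.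

Laid next to each other, the two drawings share one motif. Each reaction cuts a carbon-oxygen single bond at a methylene carbon, and in each that methylene carbon ends in a new carbon-carbon double bond with its neighbour. The oxygen goes different ways. In the ether it stays with the ethyl end and exchanges two single bonds for one double bond to carbon. In the imine it stays with its methyl group and exchanges one carbon partner for another, with two single bonds at the start and two at the end. The second reaction cuts a carbon-carbon single bond, and the first leaves every carbon-carbon link in place. Nitrogen appears in the second reaction alone, in two groups, and the bonds of both nitrogens stay as drawn.

Set side by side, one or more of the bonds that form or break in the first reaction end at a hydrogen atom, in the second reaction none does; both start from one molecule and end as more than one; the two are paired because their electronic barriers lie within 5.0 kcal/mol, their heavy atoms within three, they share no molecule and are not of one class.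

The level is ωB97M-V/def2-TZVP on geometries from B3LYP-D3(BJ)/def2-SVP in the gas phase throughout; each barrier is counted from the minimum at the reactant end of the path. Temperature 298.15 K; zero-point and thermal terms from a frequency calculation at B3LYP-D3(BJ)/def2-SVP.

From electronic energy to free energy, the first reaction's barrier in kcal/mol reads 76.3 (electronic energy), 68.7 (zero-point energy added), 68.9 (enthalpy), 68.5 (free energy, harmonic, 1 atm), 68.5 (free energy, low modes after Grimme, 1 M). From electronic energy to free energy, the second reaction's barrier in kcal/mol reads 74.7 (electronic energy), 71.6 (zero-point energy added), 71.3 (enthalpy), 72.6 (free energy, harmonic, 1 atm), 72.3 (free energy, low modes after Grimme, 1 M).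

From 1 atm to 1 M neither free-energy barrier moves: in each reaction one species becomes one saddle point. Apart from the standard state, the last step moves the first reaction's barrier by about -0.1 and the second's by about -0.3 kcal/mol: the low modes' treatment after Grimme.

In electronic energy the first reaction's barrier is the higher by 1.6 kcal/mol; in free energy (low modes after Grimme, 1 M) the second reaction's is, by 3.8 kcal/mol: the order has turned round. Zero-point energy gives -4.5, the step to enthalpy +0.5, the step to free energy -1.7 and the last step +0.3 kcal/mol to the first reaction's barrier less the second's: in sum -5.4 kcal/mol, from +1.6 kcal/mol in electronic energy to -3.8 kcal/mol in free energy (low modes after Grimme, 1 M); a plus raises the first reaction's barrier against the second's. Of the four steps zero-point energy moves the gap most; in 81 of every 100 pairs of this kind (a hydrogen at the changing bonds in one reaction alone; both from one molecule to more than one) drawn as this one is, computed alike, in which one step leads at all, the same step leads. Zero-point energy shifts the first reaction's barrier by -7.6 and the second reaction's by -3.1 kcal/mol; 4.5 kcal/mol lies between the two steps, and the lower one is the first reaction's.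

C10-H10 sits in the ether at the carbon next to O9, on the ethyl side of the chain. In the calculation, above 2,500 cm-1 the first reaction has twelve modes in the reactant and ten at the saddle point, the second twelve and twelve; in both the first count equals the number of bonds to hydrogen atoms; C12-H12 and C10-H10, the two bonds to hydrogen that break in the first reaction, stand beside two such modes that are missing at its saddle point; the second reaction has no bond to hydrogen that breaks and keeps every such mode. For the ether and for the amino imine, the modes above 2,500 cm-1 move the first reaction's barrier by -8.3 and the second's by +0.5 kcal/mol: the first reaction's part is the lower by 8.8 kcal/mol; all other modes together move the first's by +0.7 and the second's by -3.6 kcal/mol.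

The ether gives up two hydrogens as dihydrogen, and in this pair, as in 82 of 100 of its kind, the lower zero-point step is that of the reaction with a hydrogen among the atoms whose bonds form or break; here every pair of the kind is counted, whichever step leads, and only the two zero-point steps are compared. The modes above 2,500 cm-1 are the stretches of the bonds to hydrogen; in the first reaction the two bonds to hydrogen that break have no such stretch at the saddle point, and these stretches' zero-point energy comes off the barrier; all other modes together take back 4.3 kcal/mol of the 8.8 kcal/mol that the modes above 2,500 cm-1 put between the two zero-point steps.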